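Let us write the step on the board before we say anything about it: `CN=[C:8]=[N:7]C.Fc1ccc([C:1](=[O:3])[OH:9])cc1>>C/N=[C:8](/[NH:7]C)[O:3][C:1](c1ccc(F)cc1)=[O:9]`.

On the left, the carbodiimide has a methyl group on each of its two nitrogens. C8 sits between those nitrogens, doubly bonded to both, and N7 is one of them. The acid carries a benzene ring on C1, with fluorine at the ring position para to C1. C1 also holds the carbonyl oxygen O3 and the hydroxyl oxygen O9, and H9 sits on O9.

Now we read across the arrow. The N7-H9 bond forms, the C8-O3 bond forms, and the O9-H9 bond breaks. So two bonds form and one breaks. C1-O9 rises to a double bond, O3-C1 drops to a single bond, and N7-C8 drops to a single bond. C8 keeps its double bond to the other nitrogen, which still bears its methyl group.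

The step drawn here, read from left to right, is an addition of a carboxylic acid to a carbodiimide over a ring of six, giving the O-acylisourea.

How high is the saddle point on the way from the two separated molecules to this product? And when we name a height, which energy do we mean, given that one saddle point carries several numbers, all of them correct?

For our starting point, the level is ωB97M-V/def2-TZVP//B3LYP-D3(BJ)/def2-SVP in the gas phase and the energies are given in electronic energy, unless something else is named; a barrier is counted from the separated molecules. On that footing the saddle point has a barrier of 5.6 kcal/mol in electronic energy above the separated molecules at ωB97M-V/def2-TZVP//B3LYP-D3(BJ)/def2-SVP in the gas phase.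

Every barrier from here on belongs to the same saddle point and the same two separated molecules; only the kind of energy changes. Bring in the zero-point term, and we arrive at a barrier of 4.8 kcal/mol in electronic energy with zero-point energy above the separated molecules at ωB97M-V/def2-TZVP//B3LYP-D3(BJ)/def2-SVP in the gas phase. Enthalpy is our next stop, and there the step has a barrier of 4.5 kcal/mol in enthalpy above the separated molecules at ωB97M-V/def2-TZVP//B3LYP-D3(BJ)/def2-SVP in the gas phase.

The free energy of activation is the difference in Gibbs free energy between the saddle point and the starting molecules at a given temperature and standard state, the quantity that enters the rate constant of transition state theory. For this step the calculation finds a barrier of 16.2 kcal/mol in free energy (harmonic, 1 atm) above the separated molecules at ωB97M-V/def2-TZVP//B3LYP-D3(BJ)/def2-SVP in the gas phase.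

What about the low modes? Treating them after Grimme, we arrive at a barrier of 17.4 kcal/mol in free energy (low modes after Grimme, 1 atm) above the separated molecules at ωB97M-V/def2-TZVP//B3LYP-D3(BJ)/def2-SVP in the gas phase.

Then comes the standard state. With the molar standard state, the harmonic treatment gives a barrier of 14.3 kcal/mol in free energy (harmonic, 1 M) above the separated molecules at ωB97M-V/def2-TZVP//B3LYP-D3(BJ)/def2-SVP in the gas phase. The treatment after Grimme, in the same standard state, gives a barrier of 15.5 kcal/mol in free energy (low modes after Grimme, 1 M) above the separated molecules at ωB97M-V/def2-TZVP//B3LYP-D3(BJ)/def2-SVP in the gas phase.

Where does the step lead? It has a reaction energy in electronic energy between the minima at the two ends of the path at ωB97M-V/def2-TZVP//B3LYP-D3(BJ)/def2-SVP in the gas phase that comes to -8.3 kcal/mol. It also has a reaction energy in electronic energy between the minima at the two ends of the path at B3LYP-D3(BJ)/def2-SVP in the gas phase that comes to -6.4 kcal/mol.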